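The forecaster could see the structures, the bonds that change, the level and the medium. It could see no number of the calculation. No energy, no length, no charge. I start from the same place. The reaction as drawn is `C[S:7]Cc1ccc(F)cc1.C[CH:1](C)[Br:9]>>C[S@@+:7](Cc1ccc(F)cc1)[CH:1](C)C.[Br-:9]`. The step drawn here, read from left to right, is a bimolecular alkylation of a sulfide by an alkyl halide to a sulfonium salt. Partner A is `C[S:7]Cc1ccc(F)cc1`, which bears S7, and partner B is `C[CH:1](C)[Br:9]`, which bears C1 and Br9.

I read the drawing before anything else. S7 carries a methyl group and a benzyl group, and the ring of that benzyl group has its fluorine para to the benzylic carbon. C1 carries two methyl groups, one hydrogen and Br9. S7-C1 forms. C1-Br9 breaks. On the right of the arrow, S7 has three carbon neighbours and a formal positive charge. Br9 stands alone as bromide. That much is plain.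

Now the reasoning from the structures alone. The forecaster pictured S7 reaching C1 from the side opposite Br9. It reasoned that the two methyl groups on C1 would get in the way of that approach. It thought the same methyl groups should also help carry positive charge on C1. It judged that the sulfur would be a soft, weakly basic attacker. It assumed the fluorinated ring should lower the reactivity of the sulfur slightly, and that the remote fluorine would keep the effect small. The forecaster guessed one figure for the barrier from these points. It expected S7-C1 to stay stretched beyond a normal single bond at the transition state. It expected C1-Br9 to be pulled out from its ground value to about the same distance. The forecaster reasoned that the two partial bonds would be about equally extended, and that the stabilised product would help place the transition state near the middle of the path. The forecaster concluded that the transition state should be central.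

I leave the reasoning there and go to the calculation. Barriers are counted from the complex of the two partners; unless something else is named they are given in electronic energy, in a conductor-like polarizable continuum model of acetonitrile, at B3LYP-D3(BJ)/ma-def2-SVP (with p functions on hydrogen); the geometries were optimised in that medium too. I look at the frontier orbitals first. Partner A has the HOMO of partner A at -6.3 eV and the LUMO of partner A at -0.9 eV. Partner B has the HOMO of partner B at -7.7 eV and the LUMO of partner B at -0.6 eV. I set the two pairings side by side. The gap from the HOMO of partner A to the LUMO of partner B, 5.7 eV, is smaller than the gap from the HOMO of partner B to the LUMO of partner A, 6.9 eV.

Next the height of the step. The calculation gives a barrier of 15.7 kcal/mol in electronic energy above the complex of the two partners at B3LYP-D3(BJ)/ma-def2-SVP (with p functions on hydrogen) in a conductor-like polarizable continuum model of acetonitrile. The blind forecast of 24.0 kcal/mol for the barrier in electronic energy above the complex of the two partners at B3LYP-D3(BJ)/ma-def2-SVP (with p functions on hydrogen) in a conductor-like polarizable continuum model of acetonitrile was 8.3 kcal/mol too high. I commit to that number and go to the far end. The step carries a -9.6 kcal/mol reaction energy in electronic energy between the minima at the two ends of the path at B3LYP-D3(BJ)/ma-def2-SVP (with p functions on hydrogen) in a conductor-like polarizable continuum model of acetonitrile. The path runs in one stage.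

Now the geometry. I take the new bond. The optimised structures have S7-C1 at 1.86 Å at the product end of the path and S7-C1 at 2.68 Å at the transition state. The forecast of 2.45 Å for S7-C1 was 0.23 Å too short.

On to the bond that breaks. The computed path has C1-Br9 at 2.03 Å at the reactant end of the path and C1-Br9 at 2.70 Å at the transition state. The forecast of 2.55 Å for C1-Br9 was 0.15 Å too short, which counts as a hit.

Charges come next, each atom at two points. Bond orders are Wiberg bond orders in the IAO basis and charges are IAO charges. The atom that leaves as bromide shows a charge of -0.19 e on Br9 at the reactant end of the path and a charge of -0.72 e on Br9 at the transition state. The sulfur shows a charge of 0.04 e on S7 at the reactant end of the path and a charge of 0.20 e on S7 at the transition state. The reacting carbon shows a charge of -0.06 e on C1 at the reactant end of the path and a charge of 0.10 e on C1 at the transition state.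

How far have the two bonds come? The saddle point carries an S7-C1 bond order of 0.28 and a C1-Br9 bond order of 0.35. S7-C1 has made 30% of its change in bond order. C1-Br9 has made 62% of its change in bond order. At the transition state, C1-Br9 is further along than S7-C1. The two forming and breaking bonds have made 46% of their change in bond order on average at the transition state. The calculation adds a synchronicity of 0.66 at the transition state. The blind forecast that the transition state would be central holds: this is a central transition state.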